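I begin with the drawing: `COC[N:5]=[N+:2]=[N-:1].CCC/[CH:8]=[CH:4]/C>>CCC[C@@H:8]1[N:1]=[N:2][N:5](COC)[C@H:4]1C`. N5 carries the methoxymethyl group, and N1 is the bare terminal nitrogen. N2 sits in the middle of the azide chain. The methyl group stands on C4 and the propyl group on C8. Each alkene carbon also carries one hydrogen.

As drawn, from left to right, this step is a 1,3-dipolar cycloaddition of an azide to an alkene.

Two bonds must form: N5-C4 and N1-C8. C4-C8 drops to a single bond, and N5-N2 drops to a single bond. The drawn product is a ring of five atoms: N1, N2, N5, C4 and C8. I commit to that reading.

I set the blind forecast down next. The forecaster reasoned that neither partner offered a strongly polarised frontier orbital. It expected the methoxymethyl group to give the barrier no real help. The forecaster thought the substituents at both alkene ends would add a further penalty. The forecaster argued that distorting both fragments toward the ring would cost energy too. It expected a barrier above the range for activated alkenes. For the overall energy, the forecaster reasoned that one carbon-carbon pi bond and the cumulated pi system of the azide would give way to two new sigma bonds. It expected a moderately exothermic step tempered by the ring and, mistakenly, by eclipsing between the propyl and methyl groups, which are trans in the drawn ring and cannot eclipse each other.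

I need a ground for every energy now: here the level is ωB97M-V/def2-TZVP//B3LYP-D3(BJ)/def2-SVP in the gas phase, energies are told in electronic energy and a barrier is measured from the separated molecules, save where something else is named. The calculation finds a 20.3 kcal/mol barrier in electronic energy above the separated molecules at ωB97M-V/def2-TZVP//B3LYP-D3(BJ)/def2-SVP in the gas phase. The blind forecast of 22.0 kcal/mol for the barrier in electronic energy above the separated molecules at ωB97M-V/def2-TZVP//B3LYP-D3(BJ)/def2-SVP in the gas phase was 1.7 kcal/mol too high, which counts as a hit.

Now I keep those geometries and change only the level. On the geometries optimised at B3LYP-D3(BJ)/def2-SVP, the saddle point's and those of the minima on both sides, the barrier in electronic energy above the separated molecules in the gas phase comes to 14.1 kcal/mol at B3LYP-D3(BJ)/def2-SVP, 19.7 kcal/mol at M06-2X/6-311+G(d,p), 18.0 kcal/mol at ωB97X-D/def2-SVP and 20.3 kcal/mol at ωB97M-V/def2-TZVP. I go through the shifts one at a time. Set against B3LYP-D3(BJ)/def2-SVP, M06-2X/6-311+G(d,p)//B3LYP-D3(BJ)/def2-SVP raises the barrier, counted from the separated molecules, by 5.6 kcal/mol; both barriers are in electronic energy in the gas phase. Set against B3LYP-D3(BJ)/def2-SVP, ωB97X-D/def2-SVP//B3LYP-D3(BJ)/def2-SVP raises the barrier, counted from the separated molecules, by 3.9 kcal/mol; both barriers are in electronic energy in the gas phase.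

Last comes where the step leads. The path ends with a reaction energy of -26.9 kcal/mol in electronic energy between the minima at the two ends of the path at ωB97M-V/def2-TZVP//B3LYP-D3(BJ)/def2-SVP in the gas phase. I also find a reaction energy of -22.1 kcal/mol in electronic energy between the minima at the two ends of the path at B3LYP-D3(BJ)/def2-SVP in the gas phase. I finish with a reaction energy of -34.6 kcal/mol in electronic energy between the separate, relaxed molecules of the two sides at ωB97M-V/def2-TZVP//B3LYP-D3(BJ)/def2-SVP in the gas phase. The blind forecast of -26.0 kcal/mol for the reaction energy in electronic energy between the separate, relaxed molecules of the two sides at ωB97M-V/def2-TZVP//B3LYP-D3(BJ)/def2-SVP in the gas phase was 8.6 kcal/mol too high.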